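The ring of atoms in which the bonds change is where I begin, and I need the structures in front of me for that. Here is the step: `CC[N+:5](=[CH2:2])[O-:9].CCC[C:6](C)=[CH2:1]>>CCC[C@@:6]1(C)[O:9][N:5](CC)[CH2:2][CH2:1]1`.

The step drawn here, read from left to right, is a 1,3-dipolar cycloaddition of a nitrone to an alkene.

I read the left-hand molecule. C2 is a methylene end, double-bonded to N5. N5 carries an ethyl group and a formal positive charge. O9 sits on N5 with a formal negative charge. Now the alkene. C1 is a methylene end, double-bonded to C6, and C6 carries a methyl group and a propyl group.

Next I match these atoms to the product. C2-C1 forms. O9-C6 forms. Two bonds form, and the drawn product has a five-membered ring. C2-N5 drops to a single bond. C1-C6 drops to a single bond. At the saddle point the reacting atoms make a ring of five: C2, N5, O9, C6 and C1. The calculation has this transition state as endo, with the methyl group as its reference.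

I fix where the structures come from. The saddle point and the minima on both sides were optimised at B3LYP-D3(BJ)/def2-SVP. Every other level is a single point on those structures. Two questions are open. How high is the barrier to this ring? How far does the number differ from level to level?

Here the level is B3LYP-D3(BJ)/def2-SVP in the gas phase, energies are told in electronic energy and a barrier is measured from the separated molecules, save where something else is named.

I start at the geometry's own level, where the calculation gives an 8.3 kcal/mol barrier at B3LYP-D3(BJ)/def2-SVP in the gas phase, in electronic energy, above the separated molecules. Now I hold the basis set and change the functional. That single point gives a 10.8 kcal/mol barrier at ωB97X-D/def2-SVP//B3LYP-D3(BJ)/def2-SVP in the gas phase, in electronic energy, above the separated molecules. Next I hold that functional and change the basis set. This single point gives a 15.1 kcal/mol barrier at ωB97X-D/def2-TZVP//B3LYP-D3(BJ)/def2-SVP in the gas phase, in electronic energy, above the separated molecules. One functional remains, on its own basis set. Its single point gives a 12.7 kcal/mol barrier at M06-2X/6-311+G(d,p)//B3LYP-D3(BJ)/def2-SVP in the gas phase, in electronic energy, above the separated molecules.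

Now I turn to the far end of the path. What separates the two reactants from the ring product? I take the levels in the same order. The geometry's own level gives a reaction energy of -32.1 kcal/mol at B3LYP-D3(BJ)/def2-SVP in the gas phase, in electronic energy, between the separate, relaxed molecules of the two sides. The single point with the same basis set gives a reaction energy of -39.0 kcal/mol at ωB97X-D/def2-SVP//B3LYP-D3(BJ)/def2-SVP in the gas phase, in electronic energy, between the separate, relaxed molecules of the two sides. Its partner with the other basis set gives a reaction energy of -32.7 kcal/mol at ωB97X-D/def2-TZVP//B3LYP-D3(BJ)/def2-SVP in the gas phase, in electronic energy, between the separate, relaxed molecules of the two sides. The remaining functional gives a reaction energy of -36.2 kcal/mol at M06-2X/6-311+G(d,p)//B3LYP-D3(BJ)/def2-SVP in the gas phase, in electronic energy, between the separate, relaxed molecules of the two sides.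

Back to the barrier, and to the second question. I set each single point against the geometry's own level. With the basis set held, from B3LYP-D3(BJ)/def2-SVP to ωB97X-D/def2-SVP//B3LYP-D3(BJ)/def2-SVP the barrier, counted from the separated molecules, rises by 2.5 kcal/mol; both barriers are in electronic energy in the gas phase. With the basis set changed as well, from B3LYP-D3(BJ)/def2-SVP to ωB97X-D/def2-TZVP//B3LYP-D3(BJ)/def2-SVP the barrier, counted from the separated molecules, rises by 6.8 kcal/mol; both barriers are in electronic energy in the gas phase. And for the remaining functional, from B3LYP-D3(BJ)/def2-SVP to M06-2X/6-311+G(d,p)//B3LYP-D3(BJ)/def2-SVP the barrier, counted from the separated molecules, rises by 4.4 kcal/mol; both barriers are in electronic energy in the gas phase.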